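How close must two carbon atoms come before this ring shuts, and what does the closing cost? Here is the step as drawn: `c1cccc2c1CN(C2)C(=O)c1cc(Nc2ccc(cc2)C)c([c:8]c1OC[CH:9]=[CH2:5])O>>c1c(ccc(c1)C)Nc1cc(c2OC[CH:9][CH2:5][c:8]2c1O)C(=O)N1Cc2ccccc2C1`

What happens here is an attack of an aryl radical on an allyl group that closes a six-membered ring.

Take the left side. C8 is the carbon of the central benzene ring that is drawn with no hydrogen. One of its neighbours bears the hydroxyl group, and the other bears the ether oxygen of the allyl chain. Further round the same ring stand an amide, on the carbon next to the ether oxygen's carbon, and an arylamino group, on the carbon next to the hydroxyl. The allyl chain runs from that oxygen through a methylene group to C9 and then to the terminal carbon C5, and C9 and C5 share the double bond.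

Now the right side. C5-C8 is the new bond. C5-C9 becomes single, and C9 carries one hydrogen and the open valence in the product. No bond breaks as drawn.

So two questions come up at the saddle point. How far apart are C5 and C8 there? And how much has the double bond stretched? The computation finds C5-C8 of length 2.29 Å at the saddle and C5-C9 at 1.35 Å at the transition state. For comparison, the double bond on the left side shows C5-C9 measuring 1.32 Å at the reactant end. The finished ring carries C5-C8 measuring 1.51 Å in the path's last minimum and C5-C9 at 1.48 Å at the path's product end.

What about the energy? For all that comes now, gas-phase electronic energy is meant, counted from the path's first minimum. OrbMol v2 (a neural network potential) yielded coordinates and energies. The closure needs a barrier of 7.5 kcal/mol. Where does the step finish? Its balance is a reaction energy of -38.6 kcal/mol, from the first minimum to the last. The barrier belongs to one starting conformer. The potential imitates ωB97M-V with def2-TZVPD.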